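A careful reader asks what the drawing itself can establish: `CC(C)(C[C@](O)(C(=O)Nc1ccc2c(c1)COC2=O)Cc1cc(ccc1)C)c1c(OC[CH:7]=[CH2:2])[c:3]cc(F)c1>>C1Oc2[c:3](cc(cc2C(C[C@](O)(C(=O)Nc2ccc3c(COC3=O)c2)Cc2cc(C)ccc2)(C)C)F)[C@@H:7]1[CH2:2]`. C3 is a ring carbon that bears the radical and carries no hydrogen. One neighbour of C3 is a ring carbon with one hydrogen, and the fluorine stands on the ring carbon beyond it. The other neighbour of C3 carries the ether oxygen. That oxygen holds a methylene group, which is joined to C7, the inner carbon of the double bond; C2 is the terminal methylene carbon of that double bond. On the far side of the oxygen-bearing ring carbon stands a carbon with two methyl groups, the start of the side chain.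

This is a five-membered ring closure by an aryl radical on an allyl group.

What has to change? C7-C3 forms, and the new ring runs through C3, the oxygen-bearing ring carbon, the oxygen, the methylene carbon and C7. C2-C7 drops to a single bond, and in the product the radical sits on C2.

The drawing cannot say how near C3 and C7 stand at the saddle point, so what does the calculation show? The new bond has a C7-C3 length of 2.32 Å at the saddle point and C7-C3 measuring 1.52 Å at the product end. And what of the double bond? Its two carbons show C2-C7 of length 1.32 Å at the start of the path, C2-C7 measuring 1.34 Å at the saddle and C2-C7 measuring 1.48 Å in the path's last minimum.

Geometry gives no height, so the energies have to be asked for. For these, the scale is gas-phase electronic energy, from the path's first minimum. The source of both geometries and energies is a neural network potential named OrbMol v2. How high is the climb? The computation finds a barrier of 2.1 kcal/mol. And where does the step finish? The answer is a -35.5 kcal/mol reaction energy from one end of the path to the other. The barrier belongs to a single starting conformer. The potential aims to copy ωB97M-V in def2-TZVPD.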